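`CC[C@H:8]1[O:9][C:1](=O)[C:7]1(C)C>>CC[CH:8]=[C:7](C)C.O=[C:1]=[O:9]`

`C[C:7]1(C)[C:1](=O)[O:9][C@@H:8]1c1ccncc1>>C[C:7](C)=[CH:8]c1ccncc1.O=[C:1]=[O:9]`

Taken from left to right as drawn, the one reaction is a loss of carbon dioxide from a beta-lactone ([2+2] cycloreversion to an alkene) and so is the other.

The one change between the two structures is the group on C8: an ethyl group in the ethyl member, a 4-pyridyl group in the 4-pyridyl member. The left-hand side of each reaction is one molecule, built on a four-membered ring of three carbons and one oxygen. Its ring atoms are C1, which carries the carbonyl oxygen, then O9, then C8, which carries one hydrogen and the varied group, then C7, which carries two methyl groups and is bonded to C1. The right-hand side of each reaction is two molecules: carbon dioxide and an alkene that holds C7 and C8. The bonds C7-C1 and C8-O9 are lost. C7-C8 rises to a double bond, the double bond of the alkene. O9-C1 rises to a double bond, so C1 with its two oxygens is the carbon dioxide. The varied group sits directly on C8, an atom whose bonds change, on both sides of the reaction: on a ring carbon at the left, on a carbon of the double bond at the right. The ethyl group is joined to C8 through its methylene carbon, the 4-pyridyl group through the ring carbon opposite its nitrogen.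

Reactants and products keep their gas-phase structures, and the solvent model is applied to these in a single-point calculation; the four reaction energies are electronic energies, computed at B3LYP-D3(BJ)/def2-SVP; right-hand side less left-hand side, taken between the separate, relaxed molecules of the two sides: that is either member's reaction energy; a difference of 1.0 kcal/mol or less is too close to call; above that, the lower reaction energy is the more negative or less positive one.

The ethyl member has a reaction energy of -7.7 kcal/mol in the gas phase, the 4-pyridyl member one of -10.9 kcal/mol; the 4-pyridyl member's reaction energy is the lower of the two, by 3.2 kcal/mol.

In a conductor-like polarizable continuum model of acetonitrile the ethyl member shows a reaction energy of -4.3 kcal/mol, the 4-pyridyl member one of -8.5 kcal/mol; the two differ by 4.2 kcal/mol, with the 4-pyridyl member the lower.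

Subtracting the ethyl member's reaction energy from the 4-pyridyl member's gives the energy of a formal exchange: the 4-pyridyl member's reaction forwards, the ethyl member's backwards.

From the gas phase to the conductor-like model of acetonitrile, +3.4 kcal/mol is the shift of the ethyl member's reaction energy and +2.4 kcal/mol that of the 4-pyridyl member's; the difference reads -3.2 kcal/mol in the gas phase and -4.2 kcal/mol in the conductor-like model of acetonitrile and so changes by 1.0 kcal/mol.

In this class, where 196 pairs of 106 reactions are counted, by size, reaction energies shift by 2.7 kcal/mol in the median and differences change by 0.6 kcal/mol; eight in ten differences change by no more than 1.0 kcal/mol; 140 pairs can be ranked in the gas phase, and in the conductor-like model of acetonitrile the ranking is unchanged in 120, reversed in none and lost, as too close, in 20; this pair was itself counted.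

For a pair of the class that was not counted, the difference in the gas phase is kept as the estimate in the conductor-like model of acetonitrile, with 1.0 kcal/mol either way covering eight cases out of ten; of the 140 ranked pairs the ranking survives in 120; single reaction energies are shifted at least twice as much, 2.7 kcal/mol against 0.6 kcal/mol in the median; agreement between the two settings is counted; the accuracy of the continuum model is a separate matter.

For this pair the rule is off by 1.0 kcal/mol, a miss within the 1.0 kcal/mol that covers eight pairs in ten; in the gas phase as in the conductor-like model of acetonitrile, the lower reaction energy belongs to the 4-pyridyl member.

How often such an estimate holds was counted on some computed cases of the class; for further cases it may hold less often.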